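The structures as drawn settle the setting. The acetyl nitrone `CC(=O)/[CH:3]=[N+:2](/C)[O-:1]` carries an acetyl group on C3, and the vinyl nitrone `C=C/[CH:3]=[N+:2](/C)[O-:1]` carries a vinyl group on that same carbon. Both have a methyl group on N2. Their common partner, the alkene `C[C:8](C)=[CH:5]CC#N`, bears two methyl groups on C8 and a cyanomethyl group on C5. For the acetyl member the reaction is drawn as `CC(=O)/[CH:3]=[N+:2](/C)[O-:1].C[C:8](C)=[CH:5]CC#N>>CC(=O)[C@@H:3]1[N:2](C)[O:1][C@@H:5](CC#N)[C:8]1(C)C`. C3-C8 and O1-C5 form, and a ring of five atoms closes. In the drawing, C3-N2 and C8-C5 each drop to a single bond. The one change therefore sits on an atom that takes a new bond.

The forecaster reasoned that the alkyl groups would make the alkene electron-rich in character. It reasoned that the main interaction should run from the filled orbital of the alkene into the empty orbital of the nitrone. It judged that the acetyl group would pull that empty orbital down and make C3 more electrophilic. It expected the vinyl group to lower that orbital less. It assumed that the two groups would match in their demands near C3. It concluded that the acetyl member should have the lower barrier, and it guessed a figure for the gap.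

Energies are given in electronic energy at ωB97M-V/def2-TZVP//B3LYP-D3(BJ)/def2-SVP in the gas phase and a barrier is counted from the separated molecules, unless something else is named. As to the direction of the change, the blind forecast that the acetyl member would have the lower barrier holds: the barrier in electronic energy above the separated molecules at ωB97M-V/def2-TZVP//B3LYP-D3(BJ)/def2-SVP in the gas phase for the vinyl member, 20.2 kcal/mol, is higher than that for the acetyl member, 17.7 kcal/mol. The blind forecast of 2.5 kcal/mol for the gap by which the acetyl member would lie below the other, both barriers taken in electronic energy above the separated molecules at ωB97M-V/def2-TZVP//B3LYP-D3(BJ)/def2-SVP in the gas phase, came out exactly right, which counts as a hit. In the calculation, the barrier in electronic energy above the separated molecules at ωB97M-V/def2-TZVP//B3LYP-D3(BJ)/def2-SVP in the gas phase of the vinyl member lies 2.5 kcal/mol above that of the acetyl member.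

The transition states come next. The bond to ask about is C3-C8, on the carbon that carries the varied group. The optimised structures have 2.22 Å for C3-C8 and 2.03 Å for O1-C5 at the transition state of the acetyl member, and 2.22 Å for C3-C8 and 1.99 Å for O1-C5 at the transition state of the vinyl member. The bond orders are of Wiberg's kind, in the IAO basis, at B3LYP-D3(BJ)/def2-SVP. On these forming bonds, the two members are about the same in the C3-C8 distance, the share of its change in bond order that C3-C8 has made and the share of its change in bond order that O1-C5 has made, all at the transition state. For the bond from the nitrone oxygen, O1-C5 at the transition state of the acetyl member, 2.03 Å, is longer than that bond at the transition state of the vinyl member, 1.99 Å. Within each transition state, the two bonds compare as follows in progress: O1-C5 and C3-C8 are about equally far along at the transition state of the acetyl member, and at the transition state of the vinyl member, O1-C5 and C3-C8 are about equally far along. Along the path, the transition state is central in both members.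

The step ends at the rings `CC(=O)[C@@H]1N(C)O[C@@H](CC#N)C1(C)C` and `C=C[C@@H]1N(C)O[C@@H](CC#N)C1(C)C`, and the reaction energy in electronic energy between the separate, relaxed molecules of the two sides at ωB97M-V/def2-TZVP//B3LYP-D3(BJ)/def2-SVP in the gas phase for the vinyl member, -31.8 kcal/mol, is higher than that for the acetyl member, -33.3 kcal/mol. A second pair of barriers closes the account: the barrier in electronic energy above the separated molecules at B3LYP-D3(BJ)/def2-SVP in the gas phase for the acetyl member, 12.2 kcal/mol, is lower than that for the vinyl member, 15.1 kcal/mol.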